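How high is the barrier of the step `c1ccc([C:5]2=[N:6][C@H:2](C3CC3)[CH2:9]2)cc1>>c1ccc([C:5](/[N:6]=[CH:2]\C2CC2)=[CH2:9])cc1`, and which bonds change on the way?

Start with the left side, `c1ccc([C:5]2=[N:6][C@H:2](C3CC3)[CH2:9]2)cc1`, and look at what sits on each ring atom. It is a four-membered ring of C5, N6, C2 and C9. C5 bears the phenyl ring and is doubly bonded to N6. Next to N6 stands C2, a stereocentre with one hydrogen and the cyclopropyl group. C9 is a plain methylene that links C2 to C5, and it bears no group at all. The phenyl ring and the cyclopropyl group therefore stand on opposite corners of the ring, with N6 between them on one side and C9 on the other.

Now the right side, `[CH2:9]=[C:5](/[N:6]=[CH:2]\C1CC1)c1ccccc1`. The four-membered ring is gone, and an open chain runs C9, C5, N6, C2. C9 is now a terminal methylene, C5 still bears the phenyl ring, and C2 keeps its hydrogen and its cyclopropyl group but is no longer a stereocentre. The three-membered ring of the cyclopropyl group is drawn intact on both sides.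

Walk round the ring and keep the books. C9-C2 breaks. C9 now lacks a bond, and C9-C5 rises to a double bond. C5 then has one bond too many, so C5-N6 drops to a single bond. N6 now has a free valence and C2 still lacks a bond, so N6-C2 rises to a double bond. This walk is accounting on the drawn structures, and it says nothing about the timing of the changes. The step therefore breaks one bond and changes the order of three others, all among the same four atoms.

Each number in a solvent rests on single points at the gas-phase geometries, in electronic energy at B3LYP-D3(BJ)/def2-SVP, and is set against the gas phase; the barrier is counted from the minimum at the reactant end of the path; up to 0.5 kcal/mol counts as about the same. The calculation gives a barrier of 36.6 kcal/mol in the gas phase for this ring opening. In acetonitrile the conductor-like model raises the barrier by 0.3 kcal/mol and SMD raises it by 1.1 kcal/mol: the first counts as about the same as in the gas phase. In toluene the conductor-like model raises the barrier by 0.1 kcal/mol and SMD raises it by 0.9 kcal/mol: the first counts as about the same as in the gas phase. Acetonitrile and toluene leave the barrier about where the other does, 0.2 kcal/mol apart, both in the conductor-like model. By charge is meant the IAO charge. The labelled atoms are the four ring atoms C5, N6, C2 and C9 as drawn: C9-C2 breaks, C9-C5 and N6-C2 rise to double bonds, and C5-N6 drops to a single bond. The labelled atoms bear 0.12 e more charge, whatever its sign, at the transition state than at the reactant end of the path. In every 100 steps computed alike whose labelled atoms bear over 0.10 e more charge, signs aside, at the transition state, acetonitrile in the conductor-like model lowers the barrier in 64, raises it in 15 and leaves it about the same in 21: this step belongs to the 21 with about the same barrier; in SMD acetonitrile raises this step's barrier.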